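Start with the groups on and next to the reacting atoms in `CC[CH:4]=[C:7]=O.CC(C)=[C:5]=[O:8]>>CC[C@H:4]1[C:7](=O)[O:8][C:5]1=C(C)C`. On the left you have two ketenes, and each has a central carbon with a double bond on either hand. In ethylketene, C4 carries an ethyl group and one hydrogen, and a double bond joins it to C7, the central carbon, which also holds an unlabelled oxygen. In dimethylketene the central carbon is C5: it has a double bond to O8 and another double bond to the carbon that bears the two methyl groups. So neither C7 nor C5 carries a substituent of its own.

What does the right-hand side show? C4 is now bonded to C5, and C7 is now bonded to O8. The product is a four-membered lactone, with three carbons and one oxygen in the ring. And where do the groups end up? The ethyl group stays on C4, which also bears one hydrogen, C5 and C7 and is a stereocentre as drawn. C7 keeps its unlabelled oxygen as the carbonyl group of the lactone. C5 keeps its double bond to the dimethyl-bearing carbon, and that carbon stands outside the ring.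

Now count the bonds. Two bonds form, C4-C5 and C7-O8, in the same step. C4-C7 drops to a single bond, and C5-O8 drops to a single bond. Each partner therefore gives up one double bond: ethylketene its carbon-carbon one, dimethylketene its carbon-oxygen one. Every atom of the two partners stands in the product. How high is the saddle point between these two sides?

Each number in a solvent rests on single points at the gas-phase geometries, in electronic energy at B3LYP-D3(BJ)/def2-SVP, and is set against the gas phase; the barrier is counted from the complex of the two partners; up to 0.5 kcal/mol counts as about the same. The calculation gives the step a barrier of 21.8 kcal/mol in the gas phase. In the conductor-like model acetonitrile lowers the barrier by 6.4 kcal/mol and toluene lowers it by 3.3 kcal/mol. In SMD acetonitrile lowers the barrier by 6.4 kcal/mol and toluene lowers it by 2.8 kcal/mol. The conductor-like model and SMD lie within 0.5 kcal/mol of each other in the barrier, for each solvent. Charges are IAO charges. The labelled atoms are C4, the ethyl-bearing carbon, C7, the central carbon of ethylketene, and C5 and O8, the central carbon and the oxygen of dimethylketene; C4-C5 and C7-O8 form, C4-C7 drops to a single bond and C5-O8 drops to a single bond. Signs aside, the labelled atoms bear about as much charge at the transition state as at the reactant end of the path. Of every 100 steps computed alike whose labelled atoms bear about as much charge, signs aside, at the transition state, acetonitrile in the conductor-like model lowers the barrier in 51, leaves it about the same in 33 and raises it in 16: this step is one of the 51 with the lower barrier; in SMD acetonitrile lowers this step's barrier.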